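What barriers do the four paths open to `C/C=C/C=C/Cl` and `O=CC1OCCO1` have, and what can be said about their transition states?

In the labelled diene `C/[CH:6]=[CH:3]/[CH:1]=[CH:9]/Cl` a methyl group sits on C6 and a chlorine on C9, the two ends of the chain C6, C3, C1, C9. C6-C3 and C1-C9 are drawn double, and C3-C1 is drawn single. In the labelled aldehyde `C1COC([CH:4]=[O:2])O1` the carbonyl carbon C4 is double-bonded to O2 and carries one hydrogen and a dioxolane ring, a ring of five atoms, two of them oxygen.

Either end of the diene can meet either end of the carbonyl group, which gives two pairings. In `C/[CH:6]=[CH:3]/[CH:1]=[CH:9]/Cl.C1COC([CH:4]=[O:2])O1>>C[C@@H:6]1[CH:3]=[CH:1][C@H:9](Cl)[C@H:4](C2OCCO2)[O:2]1`, drawn for path 3, C9-C4 forms and C6-O2 forms. Path 4 makes the same two bonds. Path 3 is the endo path of this pairing and path 4 the exo path. In `C/[CH:6]=[CH:3]/[CH:1]=[CH:9]/Cl.C1COC([CH:4]=[O:2])O1>>C[C@H:6]1[CH:3]=[CH:1][C@@H:9](Cl)[O:2][C@H:4]1C1OCCO1`, drawn for path 1, C6-C4 forms and C9-O2 forms. Path 2 makes the same two bonds, with path 1 as the endo path and path 2 as the exo path. On all four paths C3-C1 rises to a double bond, while C6-C3, C1-C9 and C4-O2 drop to single bonds.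

From the structures alone the forecaster reasoned that the carbon-carbon bond would form ahead of the carbon-oxygen bond. It reasoned that positive charge would gather on the diene end bound for oxygen, and that a chlorine on that end would stabilise it well. The chlorine was also expected to make C6 the better nucleophile toward C4. The forecaster argued that paths 1 and 2 should therefore have the lower barriers. On paths 3 and 4 the methyl group would have to carry the charge, and those barriers should lie above the others. The forecaster judged that the dioxolane ring would give the endo placement nothing to gain, and that the exo path should have the lower barrier within each pair.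

Here the level is ωB97M-V/def2-TZVP//B3LYP-D3(BJ)/def2-SVP in the gas phase, energies are told in electronic energy and a barrier is measured from the separated molecules, save where something else is named. The blind forecast that the barriers would rise in the order path 2, path 1, path 4 and path 3 does not hold: in rising order of the barrier in electronic energy above the separated molecules at ωB97M-V/def2-TZVP//B3LYP-D3(BJ)/def2-SVP in the gas phase: path 4, 16.8 kcal/mol, and path 3, 16.9 kcal/mol, about the same; path 1, 18.7 kcal/mol, and path 2, 19.5 kcal/mol, about the same.

Take paths 3 and 4 side by side: the barrier in electronic energy above the separated molecules at ωB97M-V/def2-TZVP//B3LYP-D3(BJ)/def2-SVP in the gas phase of path 4 and that of path 3 lie 0.1 kcal/mol apart, which counts as about the same. Path 4 and path 3 lie too close to name a winner. Turning to the other pairing, the barrier in electronic energy above the separated molecules at ωB97M-V/def2-TZVP//B3LYP-D3(BJ)/def2-SVP in the gas phase of path 4 lies 1.9 kcal/mol below that of path 1. For its exo path, the barrier in electronic energy above the separated molecules at ωB97M-V/def2-TZVP//B3LYP-D3(BJ)/def2-SVP in the gas phase of path 4 lies 2.7 kcal/mol below that of path 2. The four paths span a range of 2.7 kcal/mol between the lowest and the highest value of the barrier in electronic energy above the separated molecules at ωB97M-V/def2-TZVP//B3LYP-D3(BJ)/def2-SVP in the gas phase in the series.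

The transition states themselves come next. By bond order is meant the Wiberg bond order in the IAO basis, by charge the IAO charge, at B3LYP-D3(BJ)/def2-SVP. The optimised saddle point of path 3 has lengths of 2.01 Å for C9-C4 and 2.08 Å for C6-O2 at the transition state of path 3, and the transition state of path 3 is central. Path 4 has lengths of 2.06 Å for C9-C4 and 2.04 Å for C6-O2 at the transition state of path 4, and the transition state of path 4 is central. Path 2 has lengths of 2.06 Å for C6-C4 and 2.02 Å for C9-O2 at the transition state of path 2, and the transition state of path 2 is central. Path 1 has lengths of 1.96 Å for C6-C4 and 2.10 Å for C9-O2 at the transition state of path 1, and the transition state of path 1 is early. On the bonds of this path, C6-C4 is further along than C9-O2 at the transition state of path 1.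

The computed charges on the two diene ends can be read path by path. Path 3 has C9 with a charge of -0.16 e at the transition state of path 3 and C6 with a charge of 0.03 e. Path 4 has C9 with a charge of -0.17 e at the transition state of path 4 and C6 with a charge of 0.04 e. Path 1 has C6 with a charge of -0.13 e at the transition state of path 1 and C9 with a charge of -0.03 e. Path 2 has C6 with a charge of -0.14 e at the transition state of path 2 and C9 with a charge of -0.01 e.

The four products remain to be compared with the starting molecules. The calculation arranges them like this, in rising order of the reaction energy in electronic energy between the separate, relaxed molecules of the two sides at ωB97M-V/def2-TZVP//B3LYP-D3(BJ)/def2-SVP in the gas phase: path 2, -35.2 kcal/mol; path 4, -33.2 kcal/mol, and path 3, -32.8 kcal/mol, about the same; path 1, -30.1 kcal/mol.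

Does the reaction energy go along with the barrier here?

Among the four paths, in two of the four pairs that differ in both, the lower barrier in electronic energy above the separated molecules at ωB97M-V/def2-TZVP//B3LYP-D3(BJ)/def2-SVP in the gas phase goes with the lower reaction energy between the separate, relaxed molecules of the two sides, in the other two with the higher: the two do not go one way together.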